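In `CO[C-:1]([CH:6]=[CH2:7])[N+:3]#[C:9]C>>CO[C:1]1=[CH:6][CH2:7][C:9](C)=[N:3]1`, C9-C7 forms and no bond is drawn as broken; C6-C7 drops to a single bond, C1-C6 rises to a double bond, and the carbon-nitrogen triple bond becomes a double bond. The reactant is an open chain whose reacting atoms run C7, C6, C1, N3, C9, and it carries two formal charges on neighbouring atoms: the negative one on C1 and the positive one on N3. C1 bears a methoxy group and is joined to C6, the inner carbon of a vinyl group whose methylene end is C7. N3 stands between C1 and C9, and C9 bears a methyl group. The product is neutral and holds a new five-membered ring. The methylene end C7 is now a ring methylene, and C9 now bears C7 beside its methyl group.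

42 reactions that we have computed ourselves make up a card (the numbers of one class's reactions, counted together) of this reaction's class: each is, as drawn, a 1,5-electrocyclisation of a C-vinyl nitrile ylide; they all start from a C-vinyl nitrile ylide with methyl on the nitrile carbon and a second group on the carbanion carbon. All energies here are electronic, at ωB97M-V/def2-TZVP//B3LYP-D3(BJ)/def2-SVP in the gas phase, and a barrier is measured from the minimum at the reactant end of the path. The card's median barrier is 8.9 kcal/mol, and eight of ten of its barriers lie between 7.8 kcal/mol and 9.3 kcal/mol. As an estimate for a member left out, the median of the others has a mean absolute error of 0.4 kcal/mol; for 98% of the members it lies within two kcal/mol. Made without this reaction, the estimate is 8.9 kcal/mol. Computed for this reaction itself, the barrier is 7.4 kcal/mol. Held against the range that eight in ten of the card's barriers fill, this barrier lies under its lower end. The estimate is 1.5 kcal/mol too high; this miss is larger than the card's mean error, 0.4 kcal/mol. At the saddle point, in eight of ten of the card's reactions C9-C7 measures between 2.41 Å and 2.47 Å; the card's estimate is 2.43 Å, the calculated length 2.47 Å.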